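`[H]/[N:5]=[CH:4]/[C:1](C)=[C:8]=[NH:10].O=[CH:9]O`

Which bonds must you make and break, among C9-C8, N5-H9 and C9-H9, in `[H]/[N:5]=[CH:4]/[C:1](C)=[C:8]=[NH:10].O=[CH:9]O>>[H]/[N:10]=[C:8]([C:9](=O)O)/[C:1](C)=[CH:4]\[NH2:5]`? The steps of one class all share one pattern of changing bonds between the same elements; in this step a carbon-carbon bond forms, a hydrogen-nitrogen bond forms, a carbon-hydrogen bond breaks, a carbon-carbon single bond becomes a double bond, a carbon-carbon double bond becomes a single bond and a carbon-nitrogen double bond becomes a single bond; the members are steps that start from two molecules, taken from a public data set and computed anew. Membership goes by the changing bonds and by which of them share an atom, not by what else the molecules bear; the largest member has 9 non-hydrogen atoms.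

What are the two molecules? One is an open chain. N5 bears one hydrogen and is double-bonded to C4, which also bears one hydrogen. A single bond joins C4 to C1, and C1 carries a methyl group. C1 is double-bonded to C8, and C8 is double-bonded to N10, which bears one hydrogen. You can read the end of the chain, from C1 through C8 to N10, as a ketenimine. The other molecule is formic acid: C9 carries H9, a doubly bonded oxygen and a hydroxyl group.

Where does H9 end up? C9-H9 breaks and N5-H9 forms. Which carbon of the chain receives C9? It is C8, the middle carbon of the ketenimine, where C9-C8 forms. Along the chain, N5-C4 drops to a single bond, C1-C4 rises to a double bond and C8-C1 drops to a single bond. At the saddle point, C9, H9, N5, C4, C1 and C8 form a ring of six atoms, and N10 lies outside it. And what is new in the product? N5 now bears two hydrogens, and C8 now bears a carboxylic acid group.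

Both barriers count from the separated molecules, at B3LYP-D3(BJ)/def2-SVP, with geometries and harmonic frequencies of that level, as ideal gases at 298.15 K and 1 atm each; in this class two molecules meet at the saddle point. The Gibbs free energy of activation is the electronic barrier plus the changes in zero-point energy and thermal enthalpy, plus the entropy term, which is minus the temperature times the change in entropy. A correction of +10.3 kcal/mol leads from this step's barrier of 23.7 kcal/mol in electronic energy to 34.0 kcal/mol in free energy. The entropy term alone comes to +12.4 kcal/mol: at the saddle point two molecules move as one unit, and free motion has turned into vibration. Among 48 steps of this class the correction runs from +8.0 kcal/mol to +11.2 kcal/mol in four cases of five, with +10.1 kcal/mol as its median; the step told here lies inside that range. With only the electronic barrier of a further step in hand: add 10.1 kcal/mol, keep 2.1 kcal/mol as margin; at least four of five counted steps lay inside. Here: 23.7 kcal/mol plus 10.1 kcal/mol makes 33.8 kcal/mol, against 34.0 kcal/mol computed: 0.2 kcal/mol apart, inside the margin. With the geometries unchanged, a better level, ωB97M-V/def2-TZVP, gives this step an electronic barrier of 31.1 kcal/mol.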